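Notes to self on `N#C[C:4]1([NH2:3])[CH2:1][CH:2]1N>>N#C[C:4](=[CH2:1])[CH:2](N)[NH2:3]`. What sits where, read off the drawing. The reactant `N#C[C:4]1([NH2:3])[CH2:1][CH:2]1N` is a three-membered carbon ring made of C4, C1 and C2. C4 is the quaternary ring carbon: it bears the cyano group and the amino nitrogen N3. C1 is the plain methylene of the ring. C2 bears one hydrogen and an amino group of its own, which takes no part in the bond changes. In the product `[CH2:1]=[C:4](C#N)[CH:2](N)[NH2:3]` there is no ring. C2 bears two amino groups, and C4 bears the cyano group and a terminal methylene, C1.

Bookkeeping of the bonds. The ring bond C2-C1 breaks. C4-N3 breaks as well. C2-N3 forms, so the amino group sits on the neighbouring carbon in the product. C4-C1, drawn single in the reactant, rises to a double bond. The bond between C4 and C2 is single on both sides. The four reacting atoms C4, N3, C2 and C1 form the four-membered ring of the transition state.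

What would one say from the structures alone? The forecaster pictured a single cyclic transition state, in which the nitrogen would bridge C4 and C2 while the ring bond would already be stretched. It reasoned that opening the ring and placing the new double bond next to the cyano group should help the step. The forecaster argued that the cyano group would steady what builds up on C4 when the nitrogen leaves, and that the amino group on C2 would help C2 to accept the incoming nitrogen. Even so, the forecaster judged that shifting a nitrogen while the carbon frame rearranges would be costly, so the barrier was expected to be high. On geometry, the forecaster thought the old bond to the cyano-bearing carbon should loosen as the ring opens. It therefore expected C4-N3 to be the more changed of the two bonds to nitrogen, with the old contact somewhat shorter than the new one.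

Now the saddle point itself. The geometry there shows C2-C1 at 2.39 Å and C4-N3 at 1.80 Å and C2-N3 at 2.19 Å at the transition state. On the leaving contact: the forecast of 1.95 Å for C4-N3 came out 0.15 Å too long, which counts as a hit. On the arriving contact: the forecast of 2.05 Å for C2-N3 came out 0.14 Å too short, which counts as a hit.

Lengths alone do not tell how far each bond has changed, so bond orders are needed; by bond order is meant the Wiberg bond order in the IAO basis, by charge the IAO charge, at B3LYP-D3(BJ)/def2-SVP on the data set's geometries. For the ring bond, C2-C1 has made 88% of its change in bond order at the transition state. For the two bonds to nitrogen, C4-N3 has made 50% of its change in bond order, and C2-N3 has made 26% of its change in bond order. On these two bonds: the blind forecast that C4-N3 would be further along than C2-N3 at the transition state holds: C4-N3 is further along than C2-N3 at the transition state. How does the ring bond compare with the leaving nitrogen? At the transition state, C4-N3 is less advanced than C2-C1. What about the bond that becomes the alkene? The calculation gives C4-C1 with a bond order of 1.33 at the transition state. Where does the charge sit in this picture? The calculation puts a charge of -0.53 e on C1 and a charge of -0.67 e on N3. For the bonds as a set, on average the three forming and breaking bonds stand at 55% of their change in bond order, and the saddle point is central.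

Energies come next, and a convention is needed for them: unless something else is named, an energy here is an electronic energy at B3LYP-D3/TZVP in the gas phase, and a barrier is counted from the reactant as the data set optimised it on its own. The energies are the RGD1 data set's own, at B3LYP-D3/TZVP; the set assigned the saddle point to this reaction with a trained classifier and reports no path followed from it at a DFT level; bond orders and charges are ours, at B3LYP-D3(BJ)/def2-SVP on the data set's geometries. The data set lists this step in the opposite direction: the side told here as the reactant is the one that it lists as the product, and the barrier told here is counted from the data set's own energies of the saddle point and of that side.

How high is the climb? The calculation gives a 57.2 kcal/mol barrier in electronic energy at B3LYP-D3/TZVP in the gas phase (above the reactant as the data set optimised it on its own). On the barrier: the blind forecast of 42.0 kcal/mol for the barrier in electronic energy at B3LYP-D3/TZVP in the gas phase (above the reactant as the data set optimised it on its own) came out 15.2 kcal/mol too low. How do the two sides compare? The calculation gives a -12.5 kcal/mol reaction energy in electronic energy at B3LYP-D3/TZVP in the gas phase (between the molecules of the two sides, each as the data set optimised it on its own). For the way back, from the open-chain product to the ring, the calculation gives a 69.7 kcal/mol reverse barrier in electronic energy at B3LYP-D3/TZVP in the gas phase (above the product as the data set optimised it on its own).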